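The problem as it is set: the reaction is `C=[CH:4][N:5](N)[CH2:3][O:1]C>>N[N:5]=[CH2:3].C=[CH:4][O:1]C`. How high is the barrier, and where does the transition state lie between the two sides? On the convention of the answer: the level is B3LYP-D3/TZVP in the gas phase and the energies are given in electronic energy, unless something else is named; a barrier is counted from the reactant as the data set optimised it on its own. The saddle point and the energies, at B3LYP-D3/TZVP, come from the RGD1 data set, which assigned the saddle point to this reaction with a trained classifier and reports no path followed from it at a DFT level; ours, on the data set's geometries, are the bond orders and charges, at B3LYP-D3(BJ)/def2-SVP.

I read the structures. The reactant `C=[CH:4][N:5](N)[CH2:3][O:1]C` is one molecule. N5 carries three groups: a vinyl group through C4, an amino group, and a methylene C3. That methylene carries the methoxy oxygen O1. On the other side I see two molecules, `C=NN` and `C=COC`. So the molecule splits.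

Which bonds? I go through them one at a time. C4-O1 forms. N5-C4 breaks. C3-O1 breaks. C3-N5 rises to a double bond. The methoxy oxygen changes its partner from the methylene carbon to the vinyl carbon, and the nitrogen gives up the vinyl carbon. I commit to that.

What shape? The reacting atoms are O1, C3, N5 and C4. They form a ring of four atoms at the saddle point.

Now what would one expect from the drawing alone? The forecaster reasoned that the lone pair on N5 and its amino group should make the carbon-oxygen bond at C3 easy to stretch. It reasoned that positive charge growing at C3 would be spread onto N5 and the amino nitrogen, but it was mistaken about the amino nitrogen: ordinary resonance carries that charge only as far as N5. The forecaster pictured the oxygen as methoxide-like and handed over to C4, with both carbon-oxygen contacts expected to be long. The forecaster judged the four-membered ring to be awkward, so the barrier should be costly. It thought that the help from the amine should bring that cost down again.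

I turn to the geometry. The calculation gives 1.69 Å for C4-O1 and 1.88 Å for N5-C4 and 1.71 Å for C3-O1 at the transition state. On the forming contact: the forecast of 2.00 Å for C4-O1 was 0.31 Å too long. On the breaking carbon-oxygen contact: the forecast of 2.05 Å for C3-O1 was 0.34 Å too long.

How far has each bond come? I need a definition here: by bond order is meant the Wiberg bond order in the IAO basis, by charge the IAO charge, at B3LYP-D3(BJ)/def2-SVP on the data set's geometries. On the two bonds at C4: C4-O1 has made 56% of its change in bond order at the transition state, and N5-C4 has made 57% of its change in bond order. On the carbon-oxygen bond at C3: C3-O1 has made 41% of its change in bond order. The calculation also gives C3-N5 with a bond order of 1.31. On the average over the ring: the three forming and breaking bonds have made 51% of their change in bond order on average. That answers the question of position: this is a central transition state.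

Is the oxygen methoxide-like at the saddle point? The calculation puts -0.32 e on O1 at the transition state and 0.01 e on C3.

Now the energy. The calculation gives an 83.6 kcal/mol barrier in electronic energy at B3LYP-D3/TZVP in the gas phase (above the reactant as the data set optimised it on its own). On the barrier: the blind forecast of 38.0 kcal/mol for the barrier in electronic energy at B3LYP-D3/TZVP in the gas phase (above the reactant as the data set optimised it on its own) was 45.6 kcal/mol too low.

I check the other side too. The calculation gives a reaction energy in electronic energy at B3LYP-D3/TZVP in the gas phase (between the molecules of the two sides, each as the data set optimised it on its own) that comes to 12.1 kcal/mol. For the way back it gives a reverse barrier of 71.4 kcal/mol in electronic energy at B3LYP-D3/TZVP in the gas phase (above the separate products, each as the data set optimised it on its own).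

Answer: a barrier of 83.6 kcal/mol in electronic energy at B3LYP-D3/TZVP in the gas phase (above the reactant as the data set optimised it on its own); a central transition state.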